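`CC(C)(C)[C@H]1C[C@H:1]2[CH:9]=[N:2][C@@H:3]1[N:8]=[N:5]2`

Next to C3 the reactant carries a tert-butyl group, on a ring carbon that bears one hydrogen: `CC(C)(C)[C@H]1C[C@H:1]2[CH:9]=[N:2][C@@H:3]1[N:8]=[N:5]2>>CC(C)(C)[C@H]1C[CH:1]=[CH:9][N:2]=[CH:3]1.[N:5]#[N:8]`. As drawn, from left to right, this step is a retro-Diels-Alder loss of dinitrogen from the bicyclic adduct of an azine and an alkene. The reactant has C1 and C3 as its bridgeheads, and three bridges of two atoms each join them. One bridge is the pair N5 and N8, one is the pair C9 and N2, and one is a methylene carbon joined to the carbon with the tert-butyl group. C1 bears one hydrogen and is bonded to N5, C9 and the methylene carbon. C3 bears one hydrogen and is bonded to N8, N2 and the carbon with the tert-butyl group. C1 and C3 are both drawn as stereocentres. On the product side stand two separate molecules. One is dinitrogen, in which N5-N8, drawn double in the reactant, is a triple bond. The other is a six-membered ring holding one nitrogen atom. C1-N5 breaks and N8-C3 breaks. No bond forms between atoms that are unbonded in the reactant. C1-C9 rises to a double bond, C3-N2 rises to a double bond, and N2-C9 drops to a single bond.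

The comparison is of electronic energies in the gas phase; reaction energies are differences between the separate, relaxed molecules of the two sides; the two levels differ in how the energy is computed, not in the structures: the geometries are those of B3LYP-D3(BJ)/def2-SVP. The reaction energy of this step is -35.2 kcal/mol at B3LYP/def2-SVP, -29.5 kcal/mol at B3LYP-D3(BJ)/def2-SVP: the reaction energy shifts by +5.7 kcal/mol. Within the class, over 538 counted steps, the median shift is +5.4 kcal/mol, with eight of ten between +4.8 kcal/mol and +5.9 kcal/mol; this step, one of those counted, lies inside that span. For a further step of this class, add 5.4 kcal/mol to the value at B3LYP/def2-SVP, and the result estimates that step's reaction energy at B3LYP-D3(BJ)/def2-SVP, give or take 0.6 kcal/mol, as far as that span reaches from the median; that margin is on the change of level alone. For this step the rule yields -35.2 kcal/mol plus 5.4 kcal/mol, that is -29.8 kcal/mol; the value computed at B3LYP-D3(BJ)/def2-SVP is -29.5 kcal/mol; the difference, 0.3 kcal/mol, is inside the margin.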